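What the forecaster could see was limited to the drawn structures, the list of bonds that change, the method and the question asked; what it could not see was any energy, length or bond order from the calculation. The structures themselves say a good deal. The reaction is `[CH2:6]=[N+:1]=[N-:2].COC(=O)[C:7]#[C:9]C(F)(F)F>>COC(=O)[C:7]1=[C:9](C(F)(F)F)[N:2]=[N:1][CH2:6]1`, and partner A is `[CH2:6]=[N+:1]=[N-:2]`, which bears N1, N2 and C6, and partner B is `COC(=O)[C:7]#[C:9]C(F)(F)F`, which bears C7 and C9. In partner A the methylene carbon C6 is joined to N1, which carries the formal positive charge, and N1 is joined to the terminal N2, which carries the formal negative charge. In partner B the triple bond lies between C7, which bears the methyl ester group, and C9, which bears the trifluoromethyl group. Two bonds form, C6-C7 and N2-C9, and the product `COC(=O)C1=C(C(F)(F)F)N=NC1` is a ring of five atoms containing two adjacent nitrogens.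

From these drawings the forecaster reasoned that both substituents would pull electron density out of the triple bond and make it a strong acceptor. It reasoned that the carbon end of the three-atom partner would be the nucleophilic end, and, mistakenly, that the ester-bearing carbon would be the better place for it to attack because the charge developing there could spread into the carbonyl group; in fact attack at C7 puts the charge on C9, from which it cannot spread into the carbonyl. The terminal nitrogen was thought to be the weaker nucleophile, and the forecaster argued, by the same mistake, that the carbon next to the trifluoromethyl group would offer it no conjugating help, though it is attack at this carbon that conjugation with the ester assists. The carbon-carbon contact was therefore expected to be the tighter of the two at the saddle point, and the carbon-nitrogen contact was expected to be noticeably longer. The forecaster thought that so polarised a pairing should give a low barrier above the complex of the two molecules. It reasoned that a low-barrier cycloaddition releasing much energy should reach its transition state early, with both new bonds still long.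

The calculated geometry comes next. According to the calculation, the path has a single stage, and at the saddle point the reacting atoms form a ring of five atoms. The optimised saddle point has C6-C7 at 2.25 Å at the transition state. On this carbon-carbon distance, the forecast of 2.22 Å for C6-C7 is 0.03 Å shorter than the calculated value and counts as a hit. The other contact of the ring appears as N2-C9 at 2.35 Å. The forecast of 2.55 Å for N2-C9 is 0.20 Å longer than the calculated value. For reference, the ring as finally closed shows C6-C7 at 1.49 Å at the product end of the path and N2-C9 at 1.43 Å.

Distances alone do not tell how much bonding has developed, and a population analysis is needed; the charges are IAO charges and the bond orders are of Wiberg's kind, in the IAO basis, at B3LYP-D3(BJ)/def2-SVP. By this analysis the new contacts carry a bond order of 0.29 for C6-C7 at the transition state and a bond order of 0.23 for N2-C9. Expressed as progress, C6-C7 stands at 27% of its change in bond order, and N2-C9 stands at 19% of its change in bond order. Over the pair, the two forming bonds have made 23% of their change in bond order on average. The bonds already present in the partners are also affected: the analysis yields a bond order of 2.47 for C7-C9 and a bond order of 2.33 for N1-N2, and N1-C6 is on its way from a double to a single bond. With regard to the position of the saddle point along the path, the blind forecast that the transition state would be early holds: the transition state is early.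

The same analysis follows the electron count of each molecule as a whole: partner A has given up 0.19 e of charge at the transition state, and partner B has taken up 0.19 e of charge at the transition state.

There remains the energy. As to conventions, barriers are counted from the complex of the two partners; unless something else is named they are given in electronic energy, in the gas phase, at B3LYP-D3(BJ)/def2-TZVP//B3LYP-D3(BJ)/def2-SVP. Between its two end points the path spans a reaction energy of -49.9 kcal/mol in electronic energy between the minima at the two ends of the path at B3LYP-D3(BJ)/def2-TZVP//B3LYP-D3(BJ)/def2-SVP in the gas phase. A decomposition referred to the free molecules is also available: the 13.4 kcal/mol of electronic energy to distort partner A, the 9.1 kcal/mol of electronic energy to distort partner B and the electronic interaction energy of -17.0 kcal/mol between them add up to the barrier of 5.5 kcal/mol in electronic energy above the separated molecules at B3LYP-D3(BJ)/def2-SVP in the gas phase. From the complex, the climb to the saddle point is a barrier in electronic energy above the complex of the two partners at B3LYP-D3(BJ)/def2-TZVP//B3LYP-D3(BJ)/def2-SVP in the gas phase that comes to 11.6 kcal/mol. Here the blind forecast of 10.5 kcal/mol for the barrier in electronic energy above the complex of the two partners at B3LYP-D3(BJ)/def2-TZVP//B3LYP-D3(BJ)/def2-SVP in the gas phase lies 1.1 kcal/mol under the calculated value and counts as a hit. For steps of this kind the more reliable ωB97M-V/def2-TZVP puts the reaction energy about 8 kcal/mol lower than B3LYP-D3(BJ)/def2-TZVP does, which would make it about -58 kcal/mol for this step.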